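The forecaster could see two structures and the bonds that change between them, and it could see no number from any calculation. The step as drawn is `c1ccc([C:2]#[N+:3][S-:5])cc1.C1CC([CH:8]=[CH2:9])C1>>c1ccc([C:2]2=[N:3][S:5][CH2:9][C@@H:8]2C2CCC2)cc1`. As drawn, from left to right, this step is a 1,3-dipolar cycloaddition of a nitrile sulfide to an alkene. Partner A is `[S-:5][N+:3]#[C:2]c1ccccc1`, which bears C2, N3 and S5, and partner B is `[CH2:9]=[CH:8]C1CCC1`, which bears C8 and C9.

What can be read off the drawing? Partner A carries a phenyl ring on C2 and ends in S5, with N3 between them. Partner B is a cyclobutane ring with a vinyl group: C8 bears the ring and C9 is the methylene end. Two bonds form, C2-C8 and S5-C9. C8-C9 drops to a single bond, and C2-N3 is drawn triple on the left and double on the right. The product holds a five-membered ring.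

How high should the barrier be? The forecaster reasoned that a nitrile sulfide was a high-energy and weakly bound dipole. That should hold the barrier down. The phenyl group on C2 should spread the dipole and add slightly to the climb. The cyclobutyl group on C8 would do nothing much electronically. The forecaster concluded with a single figure for the barrier.

How long should the forming bonds be at the transition state? The forecaster reasoned that C2 was the more electrophilic and more localised terminus. It pictured sulfur as soft and diffuse. It thought a sulfur-carbon single bond long in itself. S5-C9 should therefore stand at a greater distance than C2-C8. The forecaster concluded with one distance for each forming bond.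

Where should the saddle point lie along the path? The forecaster assumed that forming two new sigma bonds from a reactive dipole was exothermic. It concluded that the transition state would resemble the reactants and be early.

Now the climb itself. The setting, unless another is named: electronic energy, B3LYP-D3(BJ)/def2-TZVP//B3LYP-D3(BJ)/def2-SVP, the gas phase, with a barrier measured from the separated molecules. What does it cost to distort the two partners, and what does their contact return? The electronic distortion energy of partner B at B3LYP-D3(BJ)/def2-SVP in the gas phase, 6.5 kcal/mol, is smaller than that of partner A, 15.7 kcal/mol. The 15.7 kcal/mol of electronic energy to distort partner A, the 6.5 kcal/mol of electronic energy to distort partner B and the electronic interaction energy of -17.5 kcal/mol between them add up to the barrier of 4.7 kcal/mol in electronic energy above the separated molecules at B3LYP-D3(BJ)/def2-SVP in the gas phase. The calculation's barrier for this step is a barrier of 7.7 kcal/mol at B3LYP-D3(BJ)/def2-TZVP//B3LYP-D3(BJ)/def2-SVP in the gas phase, in electronic energy, above the separated molecules. The blind forecast of 11.0 kcal/mol for the barrier in electronic energy above the separated molecules at B3LYP-D3(BJ)/def2-TZVP//B3LYP-D3(BJ)/def2-SVP in the gas phase proved 3.3 kcal/mol too high.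

What lies at the other end of the step? Between the two sides the calculation has a reaction energy of -40.0 kcal/mol at B3LYP-D3(BJ)/def2-TZVP//B3LYP-D3(BJ)/def2-SVP in the gas phase, in electronic energy, between the separate, relaxed molecules of the two sides.

Which frontier orbitals face each other across the narrowest gap? Partner A has the HOMO of partner A at -5.7 eV at B3LYP-D3(BJ)/def2-SVP and the LUMO of partner A at -1.9 eV at B3LYP-D3(BJ)/def2-SVP. Partner B has the HOMO of partner B at -6.9 eV at B3LYP-D3(BJ)/def2-SVP and the LUMO of partner B at 0.4 eV at B3LYP-D3(BJ)/def2-SVP. The gap from the HOMO of partner B to the LUMO of partner A at B3LYP-D3(BJ)/def2-SVP, 5.0 eV, is smaller than the gap from the HOMO of partner A to the LUMO of partner B at B3LYP-D3(BJ)/def2-SVP, 6.1 eV.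

What do the forming bonds measure at the saddle point? The optimised structure has C2-C8 at 2.27 Å at the transition state. The forecast of 2.25 Å for C2-C8 proved 0.02 Å too short, which counts as a hit. On the sulfur side the computed structure has S5-C9 at 2.70 Å. The forecast of 2.55 Å for S5-C9 proved 0.15 Å too short, which counts as a hit. The ring, once closed, has C2-C8 at 1.53 Å at the product end of the path and S5-C9 at 1.85 Å.

What motion carries the system over the saddle point? The structure has a single imaginary frequency of 338i cm-1, and the path runs in one stage. C2-C8 makes up 70% of the stretching of the two forming bonds in the imaginary mode. S5-C9 makes up 30% of the stretching of the two forming bonds in the imaginary mode.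

The last question concerns the bond orders. Bond orders are Wiberg bond orders in the IAO basis and charges are IAO charges, at B3LYP-D3(BJ)/def2-SVP. The bond order of C2-C8 at the transition state, 0.28, and that of S5-C9, 0.27, are about the same. The bonds already present in the partners carry a C2-N3 bond order of 2.12 at the transition state and a C8-C9 bond order of 1.64. How far have the forming bonds come? C2-C8 has made 29% of its change in bond order, and S5-C9 has made 28% of its change in bond order. On average the two forming bonds stand at 28% of their change in bond order, with a synchronicity of 0.98 at the transition state. The blind forecast that the transition state would be early holds: the saddle point is early. On the same geometries the more reliable ωB97M-V/def2-TZVP gives this step a reaction energy of -51.5 kcal/mol. ωB97M-V/def2-TZVP also gives this step a barrier of 9.2 kcal/mol, though there it is not clearly the better level.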